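A: Start with what sits where in `C[N+:3]([C-:7](c1ccc(Br)cc1)[CH:5]=[CH2:2])=[CH2:9]>>C[N:3]1[C:7](c2ccc(Br)cc2)=[CH:5][CH2:2][CH2:9]1`. On the left, N3 carries a methyl group and a formal positive charge, and a double bond ties it to the methylene end C9. Its neighbour C7 carries a formal negative charge and a bromophenyl group. C7 is joined to C5, which bears one hydrogen and a double bond to the methylene end C2.

B: The chain runs C9, N3, C7, C5, C2, and both of its ends are methylene carbons. Now the right-hand side.

A: The right-hand structure is a five-membered ring with one nitrogen in it. C9-C2 closes that ring, and it is the one new bond.

B: Go through the bonds of the chain as well.

A: C7-C5 rises to a double bond. N3-C9 drops to a single bond, and C5-C2 drops to a single bond too. The formal charges on N3 and C7 are gone on the right.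

B: The methyl group stays on N3. The bromophenyl group stands on C7 on both sides, and on the right C7 is a ring carbon next to N3. C9 and C2 each keep two hydrogens as drawn.

A: The step drawn here, read from left to right, is a 1,5-electrocyclisation of a C-vinyl azomethine ylide.

B: Name the terms for the numbers, then.

A: Fine. Barriers are counted from the minimum at the reactant end of the path; unless something else is named they are given in electronic energy, in the gas phase, at B3LYP-D3(BJ)/def2-SVP. Bond orders are Wiberg bond orders in the IAO basis and charges are IAO charges.

B: The bond to watch is C9-C2. What length and bond order does it have on the path?

A: In the calculation, at 25% of the stretch of the path in which the bonds change the electronic energy at B3LYP-D3(BJ)/def2-SVP in the gas phase is 8.0 kcal/mol above the minimum at the reactant end of the path, with C9-C2 at 2.51 Å (bond order 0.35).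

B: Where does the transition state lie?

A: The transition state lies at 31% of the stretch of the path in which the bonds change.

B: How high is it?

A: The climb comes out as a barrier in electronic energy above the minimum at the reactant end of the path at B3LYP-D3(BJ)/def2-SVP in the gas phase that comes to 8.2 kcal/mol. Beside it stands a barrier in electronic energy above the minimum at the reactant end of the path at ωB97M-V/def2-TZVP//B3LYP-D3(BJ)/def2-SVP in the gas phase that comes to 7.1 kcal/mol.

B: How far has the bond change come at the transition state?

A: Judged by how far the bond change has come at the transition state, 31% (under 40% early, over 60% late), the transition state is early; the per cent of the stretch says where it lies on the way, which is another measure. The path runs in one stage.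

B: Stay with C9 and C2. Beyond the transition state, what length and bond order does C9-C2 reach?

A: On the computed path, at 94% of the stretch of the path in which the bonds change the electronic energy at B3LYP-D3(BJ)/def2-SVP in the gas phase is 27.1 kcal/mol below the minimum at the reactant end of the path, with C9-C2 at 1.77 Å (bond order 0.95). The point at 94% of that stretch is not the path's end: its energy stands 13.8 kcal/mol above the minimum at the product end of the path. The step comes out with a reaction energy of -40.9 kcal/mol in electronic energy between the minima at the two ends of the path at B3LYP-D3(BJ)/def2-SVP in the gas phase.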